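`C[O:8][C@@:7]1(COC(F)(F)F)[N:3]=[N:9]1`

Look at this one with me. The bonds you have to watch are C7-N3 and C7-N9, in the reaction `C[O:8][C@@:7]1(COC(F)(F)F)[N:3]=[N:9]1>>C[O:8][C:7]COC(F)(F)F.[N:3]#[N:9]`. Both of them break, and you can read that straight off the drawing. What about N3-N9? Those two atoms are joined on both sides: N3-N9 is drawn double in the ring and triple in the dinitrogen on the right. As drawn, from left to right, this step is a loss of dinitrogen from a diazirine to a carbene.

Where does that leave C7? The ring of the reactant has three atoms, C7, N3 and N9. Outside the ring, C7 carries O8 of the methoxy group and a methylene group, and the oxygen on that methylene group bears a trifluoromethyl group. On the right, C7 holds on to O8 and the methylene group, and nothing else is attached to it.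

Now to the calculation. The saddle point and the minima on both sides were optimised at B3LYP-D3(BJ)/def2-SVP, and each other level you meet here is a single point on those geometries. Three questions stand open. What does each of the other levels do to the barrier? How high is the barrier at each level? And on which side of zero does each level place the reaction energy? For all that comes, energies are given in electronic energy at B3LYP-D3(BJ)/def2-SVP in the gas phase, unless something else is named, and a barrier is counted from the reactant at its lowest located minimum.

Take the shifts one level at a time, and start with the first of the three other levels. In electronic energy in the gas phase, the change from B3LYP-D3(BJ)/def2-SVP to M06-2X/def2-TZVP//B3LYP-D3(BJ)/def2-SVP raises the barrier, counted from the reactant at its lowest located minimum, by 4.2 kcal/mol. Keep the same basis set name in view and move on to the next one. In electronic energy in the gas phase, the change from B3LYP-D3(BJ)/def2-SVP to ωB97M-V/def2-TZVP//B3LYP-D3(BJ)/def2-SVP raises the barrier, counted from the reactant at its lowest located minimum, by 2.1 kcal/mol. One level remains, with a basis set of its own. In electronic energy in the gas phase, the change from B3LYP-D3(BJ)/def2-SVP to ωB97X-D/6-311+G(d,p)//B3LYP-D3(BJ)/def2-SVP raises the barrier, counted from the reactant at its lowest located minimum, by 4.1 kcal/mol.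

So what are the barriers themselves? Here they are in that same order of levels, with the geometry's own level at the head. On the geometries optimised at B3LYP-D3(BJ)/def2-SVP, the saddle point's and those of the minima on both sides, the barrier in electronic energy above the reactant at its lowest located minimum in the gas phase comes to 24.3 kcal/mol at B3LYP-D3(BJ)/def2-SVP, 28.5 kcal/mol at M06-2X/def2-TZVP, 26.4 kcal/mol at ωB97M-V/def2-TZVP and 28.4 kcal/mol at ωB97X-D/6-311+G(d,p).

Now set the two sides against each other, the diazirine on the left, the carbene and dinitrogen on the right. The level of the geometry gives a reaction energy of 2.6 kcal/mol in electronic energy between the separate, relaxed molecules of the two sides at B3LYP-D3(BJ)/def2-SVP in the gas phase. Next in the same order comes a reaction energy of 0.7 kcal/mol in electronic energy between the separate, relaxed molecules of the two sides at M06-2X/def2-TZVP//B3LYP-D3(BJ)/def2-SVP in the gas phase. Then you have a reaction energy of -1.9 kcal/mol in electronic energy between the separate, relaxed molecules of the two sides at ωB97M-V/def2-TZVP//B3LYP-D3(BJ)/def2-SVP in the gas phase. The last of the four is a reaction energy of 0.9 kcal/mol in electronic energy between the separate, relaxed molecules of the two sides at ωB97X-D/6-311+G(d,p)//B3LYP-D3(BJ)/def2-SVP in the gas phase.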